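`c1coc([C:2](CCC/[CH:8]=[CH:6]/[CH:1]=[CH2:3])=[CH2:9])c1`

Which bonds have to be made and which broken among C1, C2, C3, C6, C8 and C9 in this reaction: `c1coc([C:2](CCC/[CH:8]=[CH:6]/[CH:1]=[CH2:3])=[CH2:9])c1>>c1coc([C@@:2]23CCC[C@@H:8]2[CH:6]=[CH:1][CH2:3][CH2:9]3)c1`? The step drawn here, read from left to right, is an intramolecular Diels-Alder reaction.

Start with the one molecule on the left. What is it? An open chain with a furan ring at one end. The furan ring hangs on C2 through its carbon next to the ring oxygen. C2 is an alkene carbon, with a double bond to C9, a methylene end. From C2 a chain of three methylene groups runs to C8. C8 and C6 share a double bond, C6 has a single bond to C1, and C1 shares another double bond with C3, a second methylene end. So the diene from C8 to C3 and the alkene C2-C9 stand in one molecule, joined by that chain.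

What sits at the atoms that take new bonds? C3 and C9 bear two hydrogens each. C8 bears one hydrogen and the chain. C2 bears the furan ring and the chain, and no hydrogen.

Now to the opening question. Two bonds form: C3-C9 joins the two methylene ends, and C8-C2 joins the two carbons that carry the chain. No bond breaks outright. C9-C2, C3-C1 and C6-C8 each drop to a single bond, and C1-C6 rises to a double bond.

What is new in the product? A six-membered ring of C2, C8, C6, C1, C3 and C9, and a five-membered ring, made up of C2, C8 and the three methylene groups, which shares the C8-C2 bond with it. C2 now bears four carbons, one of them in the furan ring, and the product is drawn with a defined configuration at C2 and at C8.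

Electronic energies in the gas phase, barriers from the reactant at its lowest located minimum; both levels on geometries from B3LYP-D3(BJ)/def2-SVP. 22.9 kcal/mol at B3LYP-D3(BJ)/def2-SVP, 28.8 kcal/mol at ωB97M-V/def2-TZVP: this step's barrier moves by +5.9 kcal/mol between the two. For that change the class's median is +5.0 kcal/mol over 329 steps computed alike; eight of ten lie between +4.1 kcal/mol and +6.1 kcal/mol; this step lies inside that span. The barrier at B3LYP-D3(BJ)/def2-SVP with the class's median added came within 1.1 kcal/mol of the barrier at ωB97M-V/def2-TZVP in eight of ten or more of these steps: allow for as much on a next step of the class. This step's own sum, 27.9 kcal/mol, misses its barrier at ωB97M-V/def2-TZVP by 0.9 kcal/mol: within the allowance.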